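Look at the drawn structures: `Cc1cc(=O)cc2CC[C@]34[C@H]5[C@@H]([C@H]([C@@H]([C@H]3C)[OH:6])OC4=O)C(c1c52)=O.CN(c1cc[n+:7]([C:5](=O)C)cc1)C.C(C(=O)[O-:8])(C)C>>c12C(=O)[C@@H]3[C@H]4OC([C@]5([C@H](C)[C@H]4[O:6][C:5](=O)C)[C@@H]3c2c(cc(cc1C)=O)CC5)=O.CC(C(=O)[OH:8])C.N(c1cc[n:7]cc1)(C)C`.

The change drawn is an acyl transfer from an acyl pyridinium ion to an alcohol, with a carboxylate taking the proton.

What do you see on the left? The substrate carries a hydroxyl group, O6-H6, on a ring carbon next to a carbon bearing a methyl group. The acetyl dimethylaminopyridinium has its acetyl carbon C5 bonded to the ring nitrogen N7, and that ion bears a positive charge. The isobutyrate bears a negative charge, on O8. On the right, O6-C5 and H6-O8 are new bonds, while C5-N7 and O6-H6 are lost.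

The forecaster was given the drawings, the bonds that change, the method and what was asked, and no number. What did it make of them? The forecaster pictured the reactants as a tight ion pair in a deep well in the gas phase. It reasoned that the charges would be neutralised during the step and that the pyridinium carbonyl would be highly electrophilic. It argued that the carboxylate would make O6 a better nucleophile by pulling on the proton. The forecaster judged that the dimethylamino group should make the acyl pyridinium somewhat less reactive. The forecaster inferred a figure for the barrier from these points.

And the transition state? It expected O6 to approach C5 as the carbonyl carbon pyramidalised. It expected O6-C5 to be clearly longer than a normal single bond. The forecaster reasoned that a carboxylate would be a much weaker base than an alkoxide, so the proton should complete its transfer only after substantial bonding between oxygen and carbon. The forecaster thought a bare oxonium-like centre would be unfavourable, so that proton motion should be coupled to the attack. It expected O6-H6 to be stretched noticeably beyond its normal length, with the proton near the middle of the transfer.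

Now to the calculation. A neural network potential named OrbMol v2 provided the energies and coordinates. The potential approximates ωB97M-V/def2-TZVPD. A small network taught on like steps at the potential's target DFT level adjusted the electronic energies and left the geometries unchanged. The scale is gas-phase electronic energy, from the minimum at the start of the path; in that minimum the molecules lie together as one complex.

What about the energies? This step has an energy of reaction of -8.5 kcal/mol from one end of the path to the other, where the products remain together as one complex. How large is the barrier? The calculation finds a 4.9 kcal/mol barrier. The blind guess of 12.0 kcal/mol for the barrier lay 7.1 kcal/mol too high. Just one starting conformer and arrangement of the partners was followed.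

Now the saddle point, bond by bond. Wiberg bond orders stem from GFN2-xTB.

Take the carbon-oxygen bond that forms: the optimised structure shows O6-C5 measuring 2.09 Å at the saddle point. The guess of 1.75 Å for O6-C5 proved 0.34 Å too short. Its bond order? You read an O6-C5 bond order of 0.26. For comparison you have O6-C5 measuring 1.38 Å at the product end.

How far has the bond to the pyridine nitrogen stretched? The pair to read is C5-N7 at 1.46 Å at the start of the path and C5-N7 at 1.51 Å at the saddle. Beside these stands a C5-N7 bond order of 0.86.

What about H6-O8? The saddle point has an H6-O8 distance of 1.12 Å in the transition state and an H6-O8 bond order of 0.54. Next to these comes H6-O8 at 0.98 Å in the path's last minimum.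

That leaves O6-H6, with an O6-H6 bond order of 0.29 in the transition state. Its two lengths are O6-H6 at 1.02 Å at the path's start and O6-H6 at 1.31 Å at the transition state. The forecast of 1.15 Å for O6-H6 came out 0.16 Å too short. Zero-point energy is missing from the electronic energies, and a hydrogen moves in this step. At the end of this path the pyridine has left the carbon; a shallow tetrahedral adduct on the way is not ruled out at the reference level.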